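`COC(=O)C[C:5]#[N+:1][S-:3].c1cncc([C:8]#[CH:9])c1>>COC(=O)C[c:5]1[n:1][s:3][c:8](-c2cccnc2)[cH:9]1`

`CCC[C:5]#[N+:1][S-:3].c1cncc([C:8]#[CH:9])c1>>CCC[c:5]1[n:1][s:3][c:8](-c2cccnc2)[cH:9]1`

The pair shown is made of two reactions of a single class: from left to right as drawn, a 1,3-dipolar cycloaddition of a nitrile sulfide to an alkyne each time.

The single change between the two structures sits on C5: the (methoxycarbonyl)methyl member has a methylene carbon there that carries a methyl ester, and the propyl member has a straight propyl chain there. On the left-hand side of each member stand two molecules. One is the nitrile sulfide, a chain of three atoms in which C5 is triple-bonded to N1 and N1 is single-bonded to S3, with a formal plus charge on N1 and a formal minus charge on S3. The other is a terminal alkyne, C8 triple-bonded to C9, with a pyridine ring on C8 and a hydrogen on C9. On the right-hand side of each member stands one molecule, a five-membered ring made of C5, N1, S3, C8 and C9, with the pyridine ring on C8. The formal charges are absent there. For both members the drawing has two new bonds: C5-C9 forms, and S3-C8 forms, and these close the ring. C5-N1 and C9-C8 are triple bonds on the left-hand side and ring bonds on the right-hand side, so no pair of atoms comes apart. The changed group stands directly on C5, an atom whose bonds change, on both sides: on the left-hand side it is attached to the carbon of the nitrile sulfide, and on the right-hand side to the ring carbon between N1 and C9. In the (methoxycarbonyl)methyl member the ester carbon lies one atom away from C5, across the methylene carbon.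

Right-hand side less left-hand side, taken between the separate, relaxed molecules of the two sides: that is either member's reaction energy; reaction energies are ranked with their signs, the more negative being the lower, and not ranked at 1.0 kcal/mol or less apart; structures are not part of the comparison: reactants and products are those optimised at B3LYP-D3(BJ)/def2-SVP for both levels; what is compared throughout is the electronic reaction energy in the gas phase.

At B3LYP-D3(BJ)/def2-SVP the (methoxycarbonyl)methyl member shows a reaction energy of -84.2 kcal/mol, the propyl member one of -80.3 kcal/mol; the (methoxycarbonyl)methyl member's reaction energy is the lower of the two, by 3.9 kcal/mol.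

At ωB97M-V/def2-TZVP, -89.1 kcal/mol is computed as the reaction energy of the (methoxycarbonyl)methyl member, -84.7 kcal/mol as that of the propyl member; the two differ by 4.4 kcal/mol, with the (methoxycarbonyl)methyl member the lower.

The difference, the propyl member's reaction energy less the (methoxycarbonyl)methyl member's, is itself a reaction energy: that of a formal exchange, the propyl member's reaction run forwards and the (methoxycarbonyl)methyl member's run backwards.

The step from B3LYP-D3(BJ)/def2-SVP to ωB97M-V/def2-TZVP changes the reaction energy of the (methoxycarbonyl)methyl member by -4.9 kcal/mol and that of the propyl member by -4.4 kcal/mol; that takes the difference from +3.9 kcal/mol to +4.4 kcal/mol: a change of 0.5 kcal/mol.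

For 363 pairs from 281 reactions of the class, the median shift of a reaction energy is 6.6 kcal/mol in size, the median change of a difference 0.5 kcal/mol; eight in ten differences change by 1.1 kcal/mol or less; a lower member is named at B3LYP-D3(BJ)/def2-SVP in 186 pairs; at ωB97M-V/def2-TZVP that member stays lower in 164, gives way in 6, and the call is too close in 16; that count includes this pair.

If the pair is a new one of this class, the difference at B3LYP-D3(BJ)/def2-SVP serves as the estimate at ωB97M-V/def2-TZVP, to within 1.1 kcal/mol eight times out of ten; the ranking is kept in 164 of 186 ranked pairs; one reaction energy alone shifts by 6.6 kcal/mol in the median, at least double the 0.5 kcal/mol of a difference; the counts compare one setting with the other and give no verdict on either level.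

Held against that rule, this pair's difference changes by 0.5 kcal/mol, within the rule's 1.1 kcal/mol; and the (methoxycarbonyl)methyl member keeps the lower reaction energy from B3LYP-D3(BJ)/def2-SVP to ωB97M-V/def2-TZVP.

How often such an estimate holds was counted on some computed cases of the class; for further cases it may hold less often.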